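`O=[N+]([O-])c1ccc([N+:3]([CH-:9][CH:6]=[CH2:1])=[CH2:5])cc1`

A: Start at the nitrogen. N3 carries a phenyl ring with a nitro group in the para position, and it is joined to C5, a methylene end, by a double bond. N3 bears the formal positive charge.

B: Its third neighbour is the one to name.

A: That is C9, a carbon with one hydrogen and the formal negative charge. C9 is bonded to C6, and C6 is joined by a double bond to C1, a second methylene end. The chain from C5 through N3, C9 and C6 to C1 counts five atoms.

B: Write the step down.

A: `O=[N+]([O-])c1ccc([N+:3]([CH-:9][CH:6]=[CH2:1])=[CH2:5])cc1>>O=[N+]([O-])c1ccc([N:3]2[CH:9]=[CH:6][CH2:1][CH2:5]2)cc1`

B: Now read off the right-hand side.

A: The product holds a five-membered ring, with the nitrophenyl group still on the nitrogen and the formal charges gone. C5-C1 forms. N3-C5 drops to a single bond, C6-C1 drops to a single bond, and C9-C6 rises to a double bond.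

A: As drawn, from left to right, this step is a 1,5-electrocyclisation of a C-vinyl azomethine ylide.

B: Two things stay open: the height of the barrier and the place of the transition state on the path. Give me the terms for the numbers.

A: Barriers are counted from the minimum at the reactant end of the path; unless something else is named they are given in electronic energy, in the gas phase, at B3LYP-D3(BJ)/def2-SVP. The charges are IAO charges and the bond orders are of Wiberg's kind, in the IAO basis.

B: Then look at C5-C1 on the climb.

A: In the calculation, at 26% of the stretch of the path in which the bonds change the electronic energy at B3LYP-D3(BJ)/def2-SVP in the gas phase is 7.5 kcal/mol above the minimum at the reactant end of the path, with C5-C1 at 2.60 Å (bond order 0.35).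

B: Where does the transition state lie?

A: By the calculation, the transition state comes at 34% of the stretch of the path in which the bonds change.

B: How far has the bond change come at that saddle point?

A: Judged by how far the bond change has come at the transition state, 30% (under 40% early, over 60% late), the transition state is early; the per cent of the stretch says where it lies on the way, which is another measure.

B: How high is the barrier?

A: The calculation gives a 7.9 kcal/mol barrier in electronic energy above the minimum at the reactant end of the path at B3LYP-D3(BJ)/def2-SVP in the gas phase. Right beside it stands a 7.6 kcal/mol barrier in electronic energy above the minimum at the reactant end of the path at ωB97M-V/def2-TZVP//B3LYP-D3(BJ)/def2-SVP in the gas phase.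

B: Stay with the bonds now.

A: Along the path the bonds change in one stage.

B: At what point of the stretch is C5-C1 half changed?

A: C5-C1 is half changed at 48% of the stretch of the path in which the bonds change.

B: Take C5-C1 once more, at a point toward the close of the stretch.

A: There at 95% of the stretch of the path in which the bonds change the electronic energy at B3LYP-D3(BJ)/def2-SVP in the gas phase is 28.5 kcal/mol below the minimum at the reactant end of the path, with C5-C1 at 1.81 Å (bond order 0.95). The point at 95% of that stretch is not the path's end: its energy stands 19.3 kcal/mol above the minimum at the product end of the path. The step has a reaction energy of -47.8 kcal/mol in electronic energy between the minima at the two ends of the path at B3LYP-D3(BJ)/def2-SVP in the gas phase.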